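Notes on one step, structures first: `C[N+:8](=[CH2:3])[CH2-:1].C[C:9]#[C:4]c1cccc(C#N)c1>>C[N:8]1[CH2:3][C:9](C)=[C:4](c2cccc(C#N)c2)[CH2:1]1`. The forecaster thought of the left-hand molecule as a nitrogen-centred dipole with its negative charge shared between the two end carbons C1 and C3. As drawn, from left to right, this step is a 1,3-dipolar cycloaddition of an azomethine ylide to an alkyne. Partner A is `[CH2:3]=[N+:8]([CH2-:1])C`, which bears C1, C3 and N8, and partner B is `C[C:9]#[C:4]c1cccc(C#N)c1`, which bears C4 and C9.

Reading the drawing: N8 carries a methyl group and a formal positive charge, and it is joined to both C1 and C3. C1 carries the formal negative charge. In partner B, C9 carries a methyl group, and C4 carries the benzene ring with the cyano group in the meta position. The new bonds are C3-C9 and C1-C4, so a five-membered ring closes through N8, C3, C9, C4 and C1. C3-N8 drops to a single bond. C9-C4 is drawn triple on the left and double on the right.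

Now the forecast, from structures alone. The forecaster reasoned that the dipole should be high in energy and strongly nucleophilic, because it carries only a methyl on nitrogen and no electron-withdrawing group on its ends. It expected the filled orbital of the dipole to work on the empty orbital of the alkyne. The forecaster assumed that the aryl ring with its cyano group would lower that empty orbital somewhat. It reasoned that a symmetric dipole would leave the difference between the two new bonds to the alkyne. The forecaster argued that the empty orbital should weigh more on C9 than on C4. C3-C9 should therefore be the shorter distance at the transition state, and C1-C4 should trail it. Both distances should stay long with so reactive a dipole. The forecaster concluded that the transition state should be early and close to the reactants in shape. For the barrier, the forecaster reasoned that the high energy of the dipole should keep the electronic climb small. It expected the loss of translational and rotational entropy on bringing two molecules together to add a further cost in free energy.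

Now to the computed structures, one question at a time. The path runs in one stage. How long are the forming bonds at the saddle point? The optimised structure has C3-C9 measuring 2.44 Å at the transition state. The forecast of 2.25 Å for C3-C9 turned out 0.19 Å too short. The second forming bond comes in with C1-C4 measuring 2.65 Å. The forecast of 2.45 Å for C1-C4 turned out 0.20 Å too short. In the closed ring the calculation has C3-C9 measuring 1.52 Å at the product end of the path and C1-C4 measuring 1.52 Å.

Next question: what do the bonds look like electronically? By bond order is meant the Wiberg bond order in the IAO basis, by charge the IAO charge, at B3LYP-D3(BJ)/def2-SVP. The saddle point carries a C3-C9 bond order of 0.22 at the transition state and a C1-C4 bond order of 0.14. Partner A keeps a C3-N8 bond order of 1.32 and an N8-C1 bond order of 1.40. Partner B keeps a C9-C4 bond order of 2.53. C3-C9 stands at 21% of its change in bond order, and C1-C4 stands at 14% of its change in bond order. On average the two forming bonds stand at 18% of their change in bond order. The blind forecast that the transition state would be early holds: this is an early transition state.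

Energies come last. The level is B3LYP-D3(BJ)/def2-TZVP//B3LYP-D3(BJ)/def2-SVP in the gas phase, the energies are given in free energy (harmonic, 1 atm) and a barrier is counted from the separated molecules, unless something else is named. Getting partner A into its saddle-point shape comes with an electronic distortion energy of partner A of 3.6 kcal/mol at B3LYP-D3(BJ)/def2-SVP in the gas phase. Partner B comes with an electronic distortion energy of partner B of 6.2 kcal/mol at B3LYP-D3(BJ)/def2-SVP in the gas phase. Between them the calculation finds an electronic interaction energy of -12.9 kcal/mol between the two distorted partners at the transition state at B3LYP-D3(BJ)/def2-SVP in the gas phase. Over the whole step there is a reaction energy of -55.5 kcal/mol between the separate, relaxed molecules of the two sides, in free energy (harmonic, 1 atm) at B3LYP-D3(BJ)/def2-TZVP//B3LYP-D3(BJ)/def2-SVP in the gas phase. How high is the climb? One set of structures, the saddle point and the minima on both sides as optimised at B3LYP-D3(BJ)/def2-SVP, gives a barrier in free energy (harmonic, 1 atm) above the separated molecules in the gas phase of 11.6 kcal/mol at B3LYP-D3(BJ)/def2-SVP, 15.2 kcal/mol at M06-2X/def2-TZVP, 15.0 kcal/mol at ωB97M-V/def2-TZVP, 16.2 kcal/mol at ωB97X-D/def2-TZVP and 14.4 kcal/mol at B3LYP-D3(BJ)/def2-TZVP. The blind forecast of 20.0 kcal/mol for the barrier in free energy (harmonic, 1 atm) above the separated molecules at B3LYP-D3(BJ)/def2-TZVP//B3LYP-D3(BJ)/def2-SVP in the gas phase turned out 5.6 kcal/mol too high.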